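`CO[B:9](OC)[CH2:6][C:8](C1CCCC1)=[O:7]`

The bond to be made is B9-O7 and the bond to be broken is B9-C6, in the reaction `CO[B:9](OC)[CH2:6][C:8](C1CCCC1)=[O:7]>>CO[B:9](OC)[O:7][C:8](C1CCCC1)=[CH2:6]`. The step drawn here, read from left to right, is a 1,3-shift of boron from carbon to oxygen in an alpha-boryl ketone. The reactant is a single neutral molecule, a ketone whose carbonyl carbon C8 carries three partners: O7 through a double bond, the methylene carbon C6, and a cyclopentyl ring of five carbons, joined through one ring carbon. C6 bears two hydrogens and links C8 to B9. B9 is three-coordinate as drawn: besides C6 it carries two methoxy groups, each joined through its oxygen. B9 and O7 share no bond in the reactant; the chain that connects them runs B9, C6, C8, O7. The two other bonds of that chain change in order. C6-C8, a single bond in the reactant, rises to a double bond, and C8-O7 drops to a single bond. The product is an isomer of the reactant. In it, B9 bears three oxygen atoms, O7 and the two methoxy oxygens, and O7 links boron to C8. C6 is now a terminal methylene carbon, double-bonded to C8. The cyclopentyl ring and both methoxy groups carry the same bonds on both sides of the arrow, and both hydrogens remain on C6. Barriers from the reactant at its lowest located minimum, in electronic energy, in the gas phase, on geometries optimised at B3LYP-D3(BJ)/def2-SVP. This step's barrier is 25.8 kcal/mol at M06-2X/def2-TZVP and 26.6 kcal/mol at ωB97M-V/def2-TZVP: it moves by +0.8 kcal/mol. That move has a median of +0.5 kcal/mol in its class (41 steps computed alike) and runs from +0.1 kcal/mol to +1.0 kcal/mol in eight of ten: this step lies inside that span. A small median move, +0.5 kcal/mol: what counts on a next step of this class computed alike is the allowance, 0.5 kcal/mol around the barrier at M06-2X/def2-TZVP with the median added: it held in eight of ten or more of these steps. On this step itself 25.8 kcal/mol with the median added gives 26.3 kcal/mol, 0.3 kcal/mol from the 26.6 kcal/mol at ωB97M-V/def2-TZVP: within that allowance; taken as it is, the barrier at M06-2X/def2-TZVP misses that at ωB97M-V/def2-TZVP by 0.8 kcal/mol; this step is itself among the 41 steps counted.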